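`C[C:2]([CH3:9])=[C:5](C)/[CH:7]=[N:1]/c1ccc(Cl)cc1`

I start with what is drawn. C2 carries two methyl groups, and one of them is C9, which holds H9. C2 is double-bonded to C5. C5 carries a third methyl group and C7. C7 is an imine carbon with one hydrogen, double-bonded to N1. N1 carries a para-chlorophenyl ring. That is the whole chain, and I write the step down: `C[C:2]([CH3:9])=[C:5](C)/[CH:7]=[N:1]/c1ccc(Cl)cc1>>C[C:2](=[CH2:9])/[C:5](C)=[CH:7]\[NH:1]c1ccc(Cl)cc1`

H9 leaves C9 and lands on N1. So H9-C9 breaks and H9-N1 forms. C9-C2 rises to a double bond. C2-C5 drops to a single bond. C5-C7 rises to a double bond. C7-N1 drops to a single bond.

The step drawn here, read from left to right, is a [1,5] sigmatropic shift of hydrogen from a methyl group, cis to the imine carbon and facing the lone pair of nitrogen, to the nitrogen of a 1-azadiene, giving a dienamine.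

What would one expect from these structures? One would expect a slow step. The forecaster reasoned that a strong carbon-hydrogen bond of a methyl group would have to break. The forecaster thought the nitrogen end would help somewhat, so the barrier should sit a little below that of an all-carbon chain. The forecaster reasoned that the carbon-hydrogen bond would have to stretch before the new nitrogen-hydrogen contact gained strength, so H9-C9 should lead. The forecaster judged the overall change to be roughly balanced in energy, so the transition state should sit near the middle of the path. The forecaster pictured one continuous motion through a single saddle point.

Now the path, point by point. The level is B3LYP-D3(BJ)/def2-SVP in the gas phase, the energies are given in electronic energy and a barrier is counted from the minimum at the reactant end of the path, unless something else is named. By bond order is meant the Wiberg bond order in the IAO basis.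

I keep my eye on H9 and its two partners, C9 and N1. At 3% of the stretch of the path in which the bonds change, the electronic energy at B3LYP-D3(BJ)/def2-SVP in the gas phase is 9.2 kcal/mol above the minimum at the reactant end of the path, with H9-N1 at 1.93 Å (bond order 0.05), H9-C9 at 1.10 Å (0.88).

Where does the transition state lie? The transition state lies at 46% of the stretch of the path in which the bonds change.

Now the height of that saddle point. The calculation gives a barrier of 28.2 kcal/mol at ωB97M-V/def2-TZVP//B3LYP-D3(BJ)/def2-SVP in the gas phase, in electronic energy, above the minimum at the reactant end of the path. Next to it stands a barrier of 23.8 kcal/mol at B3LYP-D3(BJ)/def2-SVP in the gas phase, in electronic energy, above the minimum at the reactant end of the path. The blind forecast of 33.0 kcal/mol for the barrier in electronic energy above the minimum at the reactant end of the path at B3LYP-D3(BJ)/def2-SVP in the gas phase was 9.2 kcal/mol too high.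

How do H9-C9 and H9-N1 stand against each other at the saddle point? H9-C9 and H9-N1 are about equally far along at the transition state. H9-C9 has made half of its change by 45% of the stretch of the path in which the bonds change, and H9-N1 has made half of its change by 46% of that stretch. On the sequence, the blind forecast that H9-C9 would change before H9-N1 along the path stays open: the calculation does not settle it.

The blind forecast that the transition state would be central holds: at the transition state the two forming and breaking bonds stand, on average, at 51% of their change in bond order; under 40% counts as early and over 60% as late, so it is central; the per cent of the stretch measures something else, the place on the way. As for the shape of the change, the blind forecast that the path would run in one stage holds: along the path the bonds change in one stage.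

I turn to H9-N1 and H9-C9 once more. At 96% of the stretch of the path in which the bonds change, the electronic energy at B3LYP-D3(BJ)/def2-SVP in the gas phase is 7.1 kcal/mol above the minimum at the reactant end of the path, with H9-N1 at 1.02 Å (bond order 0.82), H9-C9 at 1.91 Å (0.06).

At 96% of that stretch the path is not yet at its end: the energy there lies 6.8 kcal/mol above the minimum at the product end of the path. The calculation gives a 0.3 kcal/mol reaction energy at B3LYP-D3(BJ)/def2-SVP in the gas phase, in electronic energy, between the minima at the two ends of the path.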